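Which bonds change in the step `N[CH:5](C[CH:4]=[O:2])[OH:3]>>N[C:5](C[CH2:4][OH:2])=[O:3]`, and what sits at the reacting atoms? The bonds change in a ring of six atoms at the saddle point, made up of the two carbons C4 and C5, the two oxygens O2 and O3, and the two hydrogens H3 and H5. The bonds that change in this step: a carbon-hydrogen bond forms, a hydrogen-oxygen bond forms, a carbon-hydrogen bond breaks, a hydrogen-oxygen bond breaks, a carbon-oxygen single bond becomes a double bond and a carbon-oxygen double bond becomes a single bond; the members of its class, steps that start from one molecule, drawn from two public data sets and recomputed here, share this pattern. Of a structure only the changing bonds, and which of them have an atom in common, decide on membership; 10 non-hydrogen atoms is the largest member's size. The reactant is a chain of three carbons with a reacting carbon at each end and a methylene group between them. At one end stands C4, an aldehyde carbon with a hydrogen of its own and a double bond to O2. At the other end stands C5, which bears an amino group, the hydrogen H5 and the hydroxyl oxygen O3 with its hydrogen H3. Both hydrogens that change partners stand on the C5 side in the reactant: H5 on C5 itself and H3 on O3. C5-H5 breaks and C4-H5 forms. O3-H3 breaks and O2-H3 forms. C5-O3 rises to a double bond, and C4-O2 drops to a single bond. The product is an amide with a primary alcohol at the other end of the chain: C5 now bears the double-bonded O3 beside its amino group, and C4 bears the former H5 and the hydroxyl group made of O2 and the former H3. In this class one molecule passes through the saddle point; its barriers here are measured from the minimum at the reactant end of the path, at B3LYP-D3(BJ)/def2-SVP, on that level's own geometries and harmonic frequencies, the gas ideal at 1 atm, 298.15 K. To reach a free energy of activation the electronic barrier is corrected for zero-point energy, for thermal enthalpy and, through minus the temperature times its change, for entropy. This step has an electronic barrier of 42.5 kcal/mol; in free energy it stands at 40.5 kcal/mol: a correction of -2.0 kcal/mol. The class is counted over 76 steps: their median correction is -3.2 kcal/mol, and four in five of them fall between -4.3 kcal/mol and -2.5 kcal/mol; the step told here lies over that range. A margin of 1.1 kcal/mol around the electronic barrier less 3.2 kcal/mol took in at least four in five of these steps: keep it for a further step. Tried on this step: 42.5 kcal/mol with 3.2 kcal/mol taken off comes to 39.3 kcal/mol; the calculation gives 40.5 kcal/mol: 1.2 kcal/mol off, outside the margin.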